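In `CN(C)C(=O)[C@H:2]([CH3:7])[Se@:1](C)=[O:5]`, the carbon C2 bears one hydrogen, the carbonyl carbon of a dimethylamide group, the methyl carbon C7 and the selenium atom Se1, and Se1 bears a methyl group and the oxygen O5, drawn with a double bond to selenium. The product side holds `CN(C)C(=O)[CH:2]=[CH2:7]` and `C[Se:1][OH:5]`. The step drawn here, read from left to right, is a selenoxide syn elimination. The reactant is a selenoxide with one stereocentre at C2 and another at Se1. One product is the dimethylamide of acrylic acid, in which C2 carries the amide carbonyl and C7 is the methylene end of the alkene. The other product is methaneselenenic acid, a selenium atom with a methyl group and a hydroxyl group. H7 sits on C7 in the reactant and passes to O5: the H7-O5 bond is new on the product side, and the H7-C7 bond is gone. The C2-Se1 bond is gone too. C7-C2 rises to a double bond, and Se1-O5 drops to a single bond. At the transition state the reacting atoms form a ring of five atoms, and the shape is s-cis: the carbonyl oxygen of the amide group lies on the same side of its bond to C2 as the forming double bond C7-C2. The energies are electronic, in the gas phase; the geometries come from B3LYP-D3(BJ)/def2-SVP and stay the same at both levels; a reaction energy is the difference between the separate, relaxed molecules of the two sides. From B3LYP/def2-SVP to B3LYP-D3(BJ)/def2-SVP this step's reaction energy goes from -0.9 kcal/mol to 8.1 kcal/mol; that is a shift of +9.0 kcal/mol; the two levels give the reaction energy opposite signs. Among the 99 steps counted for this class, the median shift is +8.2 kcal/mol and eight of ten fall between +6.4 kcal/mol and +11.7 kcal/mol; this step, one of those counted, lies inside that span. On a further step of the class, its reaction energy at B3LYP/def2-SVP plus 8.2 kcal/mol stands for the one at B3LYP-D3(BJ)/def2-SVP, with a margin of 3.5 kcal/mol, as far as that span reaches from the median; what the margin covers is the shift's spread among the counted steps, not the error of either level. Worked on this step, -0.9 kcal/mol plus 8.2 kcal/mol makes 7.3 kcal/mol; the value computed at B3LYP-D3(BJ)/def2-SVP is 8.1 kcal/mol, a gap of 0.8 kcal/mol, inside the margin.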